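Which bonds change in `CS[C:6]1=[C:3](C)[C@@H:5]2[C:1](=O)[O:2][C@H:11]1[C:8](C(F)(F)F)=[CH:7]2>>O=[C:1]=[O:2].CS[c:6]1[cH:11][c:8](C(F)(F)F)[cH:7][cH:5][c:3]1C`, and what barrier does this step have?

Bridgehead C5 carries one hydrogen and is bonded to C1, the carbonyl carbon of a two-atom bridge, and to C3 and C7. Bridgehead C11 also carries one hydrogen and is bonded to O2, the ring oxygen of that bridge, and to C6 and C8. Beside C5, C3 bears a methyl group and C7 a hydrogen. Beside C11, C6 bears a methylsulfanyl group and C8 a trifluoromethyl group. The six-membered carbocycle runs C5, C3, C6, C11, C8, C7, and C3-C6 and C7-C8 are its two drawn double bonds.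

As drawn, from left to right, this step is a retro-Diels-Alder loss of carbon dioxide from the bicyclic adduct of a 2-pyrone and an alkyne.

Two bonds break: C5-C1 and C11-O2. The bridge becomes `O=[C:1]=[O:2]`, in which O2-C1 rises to a double bond and C1 still carries its carbonyl oxygen. The carbocycle becomes the new benzene ring of `CS[c:6]1[cH:11][c:8](C(F)(F)F)[cH:7][cH:5][c:3]1C`. In that ring, C5-C3, C5-C7, C11-C6 and C8-C11 gain double-bond character, and C3-C6 and C7-C8 are ring bonds of the same kind. C5 and C11 now each bear a hydrogen and two ring neighbours.

The two barriers told here count from the reactant at its lowest located minimum; in this class one molecule passes through the saddle point; all at B3LYP-D3(BJ)/def2-SVP in the gas phase, the geometries and harmonic frequencies too. The energy that vibrations keep at absolute zero, the zero-point energy, differs between starting point and saddle point: that difference is added to the electronic barrier. This step's barrier is 16.5 kcal/mol in electronic energy and 14.5 kcal/mol with zero-point energy: a correction of -2.0 kcal/mol. The class is counted over 356 steps: their median correction is -1.7 kcal/mol, and four in five of them fall between -1.9 kcal/mol and -1.5 kcal/mol; the step told here lies under that range. On a further step of the class take 1.7 kcal/mol off the electronic barrier and keep a margin of 0.2 kcal/mol: that held in at least four of five counted steps. The rule's answer for this step is 14.8 kcal/mol, the calculated barrier 14.5 kcal/mol; they part by 0.3 kcal/mol: outside the margin.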